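How much of the new ring is in place when the two molecules cross the saddle point on their way to the product? The step as drawn is `c1csc([C:7]#[N+:9][O-:5])c1.COC[C:3]#[C:2]C>>COC[c:3]1[o:5][n:9][c:7](-c2cccs2)[c:2]1C`. The step drawn here, read from left to right, is a 1,3-dipolar cycloaddition of a nitrile oxide to an alkyne. Partner A is `[O-:5][N+:9]#[C:7]c1cccs1`, which bears O5, C7 and N9, and partner B is `C[C:2]#[C:3]COC`, which bears C2 and C3.

The drawing settles the connectivity. In partner A, C7 carries the thiophene ring and is joined by a triple bond to N9, which bears the formal positive charge. N9 is bonded in turn to O5, which bears the formal negative charge. In partner B a triple bond links C2, which carries a methyl group, to C3, which carries the methoxymethyl group. Two bonds form, C7-C2 and O5-C3. No bond breaks as drawn. The product holds a new ring of five atoms, and the thiophene ring, the methyl group and the methoxymethyl group all stand on it.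

That leaves several questions open. How long are the two new contacts at the transition state, and how much bond order has each gained there? What has happened by then to C7-N9, N9-O5 and C2-C3, the bonds already present? Which partner gives electrons, and what does it cost to bend each partner into shape?

The optimised transition state has lengths of 2.24 Å for C7-C2 and 2.29 Å for O5-C3 at the transition state. The finished ring has a C7-C2 distance of 1.44 Å at the product end of the path and an O5-C3 distance of 1.35 Å. For the electronic side of the picture, by bond order is meant the Wiberg bond order in the IAO basis, by charge the IAO charge, at B3LYP-D3(BJ)/def2-SVP. The two new bonds appear as C7-C2 with a bond order of 0.25 at the transition state and O5-C3 with a bond order of 0.20. The bonds already present appear as C7-N9 with a bond order of 2.05, N9-O5 with a bond order of 1.41 and C2-C3 with a bond order of 2.52. This brings the reasoning back to the opening question: the two forming bonds have made 19% of their change in bond order on average, with a synchronicity of 0.90 at the transition state. In the calculation, the transition state is early. Along the computed path, along the path the bonds change in one stage.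

Next comes the direction of electron flow. Among the frontier orbitals, the gap from the HOMO of partner A to the LUMO of partner B at B3LYP-D3(BJ)/def2-SVP, 7.1 eV, is larger than the gap from the HOMO of partner B to the LUMO of partner A at B3LYP-D3(BJ)/def2-SVP, 5.3 eV. In the charges, partner B has given up 0.03 e of charge at the transition state, and partner A has taken up 0.03 e of charge at the transition state.

How high is the pass, then? In what follows, unless the sentence names something else, read every energy as electronic energy with zero-point energy at ωB97M-V/def2-TZVP on geometries from B3LYP-D3(BJ)/def2-SVP in the gas phase and every barrier as measured from the separated molecules. For this step the calculation gives a barrier that comes to 15.1 kcal/mol in electronic energy with zero-point energy above the separated molecules at ωB97M-V/def2-TZVP//B3LYP-D3(BJ)/def2-SVP in the gas phase. What does the bending of each partner cost? The electronic distortion energy of partner A at B3LYP-D3(BJ)/def2-SVP in the gas phase, 18.5 kcal/mol, is larger than that of partner B, 7.6 kcal/mol. The contact between the partners contributes an electronic interaction energy of -15.5 kcal/mol between the two distorted partners at the transition state at B3LYP-D3(BJ)/def2-SVP in the gas phase. Where does the step end? The calculation closes it with a -79.4 kcal/mol reaction energy in electronic energy with zero-point energy between the separate, relaxed molecules of the two sides at ωB97M-V/def2-TZVP//B3LYP-D3(BJ)/def2-SVP in the gas phase.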